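`C=[C:8](C)[CH2:2][C:6](=O)[NH2:3]`

I start with the ring. At the saddle point the reacting atoms C8, C2, C6 and N3 form a ring of four atoms. I read the rest off the reactant `C=[C:8](C)[CH2:2][C:6](=O)[NH2:3]`. C8 carries a methyl group and a terminal methylene. C8 is bonded to the methylene C2. C2 is bonded to the carbonyl carbon C6. C6 holds the amino nitrogen N3. That is a chain, and C8 and N3 are its two ends.

Now the changes. C8-N3 forms. C2-C8 breaks. C6-N3 breaks. C2-C6 rises to a double bond. I check this against the products. `O=[C:6]=[CH2:2]` keeps C2, C6 and the oxygen. `C=[C:8](C)[NH2:3]` keeps C8 with its methyl group and its methylene, now with N3 on it. One molecule becomes two. The whole step is `C=[C:8](C)[CH2:2][C:6](=O)[NH2:3]>>O=[C:6]=[CH2:2].C=[C:8](C)[NH2:3]`.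

I need an energy scale. My convention: unless something else is named, an energy here is an electronic energy at B3LYP-D3(BJ)/def2-SVP in the gas phase, and a barrier is counted from the minimum at the reactant end of the path. The saddle point and the minima on both sides were optimised at B3LYP-D3(BJ)/def2-SVP. The other levels are single points on those structures.

What is open? How high is the barrier? How does the number differ at each of the other levels?

Shifts come before barriers. I begin with the level whose name differs only in the dispersion term: set against B3LYP-D3(BJ)/def2-SVP, B3LYP/def2-SVP//B3LYP-D3(BJ)/def2-SVP moves the barrier, counted from the minimum at the reactant end of the path, by 0.6 kcal/mol, which counts as about the same, both in electronic energy in the gas phase. Next I change both functional and basis set: set against B3LYP-D3(BJ)/def2-SVP, ωB97M-V/def2-TZVP//B3LYP-D3(BJ)/def2-SVP moves the barrier, counted from the minimum at the reactant end of the path, by 0.4 kcal/mol, which counts as about the same, both in electronic energy in the gas phase.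

Now the barriers themselves, in that order of levels: with the saddle point and the minima on both sides kept as optimised at B3LYP-D3(BJ)/def2-SVP, the barrier in electronic energy above the minimum at the reactant end of the path in the gas phase comes to 94.4 kcal/mol at B3LYP-D3(BJ)/def2-SVP, 95.0 kcal/mol at B3LYP/def2-SVP and 94.9 kcal/mol at ωB97M-V/def2-TZVP.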